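`C[CH:2]([CH3:8])[Se@@:4](c1ccc(C(F)(F)F)cc1)=[O:3]>>C[CH:2]=[CH2:8].FC(F)(F)c1ccc([Se:4][OH:3])cc1`

`C[CH:2]([CH3:8])[Se@@:4](c1ccc(F)cc1)=[O:3]>>C[CH:2]=[CH2:8].Fc1ccc([Se:4][OH:3])cc1`

The pair shown is made of two reactions of a single class: from left to right as drawn, a selenoxide syn elimination each time.

One change separates the two drawings: the trifluoromethyl member has a trifluoromethyl group on the aryl ring where the fluoro member has a fluorine atom. The rest of the drawing I can note once for both. Left-hand side: one molecule, a selenoxide. Se4 holds O3 by a double bond, the aryl ring, and C2 of an isopropyl group; C2 bears a methyl carbon and C8, and H8 is one of the hydrogens on C8. Right-hand side: two molecules. One is propene, the same in both members, with its double bond between C2 and C8. The other has the aryl ring on Se4, with O3 as a hydroxyl oxygen on selenium, carrying the former H8.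

Bonds, then. New on the right: H8-O3. Gone from the left: C8-H8 and C2-Se4. C8-C2 rises to a double bond, and Se4-O3 drops to a single bond.

Where the changed group sits: para to the ring carbon bonded to Se4, on both sides of the arrow. So it stands on no atom whose bonds change and on no atom next to one; it is further off, with the whole ring between it and Se4. On the right it belongs to the molecule with Se4 and O3, and propene has none of it.

Reactants and products keep the structures optimised at B3LYP-D3(BJ)/def2-SVP, at whichever level their energy is computed; the reaction energies compared are electronic ones, for the gas phase; a difference of 1.0 kcal/mol or less is too close to call; above that, the lower reaction energy is the more negative or less positive one; right-hand side less left-hand side, taken between the separate, relaxed molecules of the two sides: that is either member's reaction energy.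

The reaction energies at B3LYP-D3(BJ)/def2-SVP are 3.8 kcal/mol (the trifluoromethyl member) and 5.1 kcal/mol (the fluoro member); the difference comes to 1.3 kcal/mol, and the lower value belongs to the trifluoromethyl member.

Taken at ωB97M-V/def2-TZVP, the reaction energy is 4.0 kcal/mol in the trifluoromethyl member's case and 4.8 kcal/mol in the fluoro member's; the two differ by 0.8 kcal/mol: too close to call.

Run the fluoro member's reaction forwards and the trifluoromethyl member's backwards, on paper: the energy of that exchange is the fluoro member's reaction energy less the trifluoromethyl member's.

Putting ωB97M-V/def2-TZVP in place of B3LYP-D3(BJ)/def2-SVP shifts the trifluoromethyl member's reaction energy by +0.2 kcal/mol and the fluoro member's by -0.3 kcal/mol; the difference reads +1.3 kcal/mol at B3LYP-D3(BJ)/def2-SVP and +0.8 kcal/mol at ωB97M-V/def2-TZVP and so changes by 0.5 kcal/mol.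

Within the class (60 counted pairs from 61 reactions), a pair's difference changes by a median of 0.6 kcal/mol, against 0.5 kcal/mol for a reaction energy alone, both as sizes; in eight pairs out of ten the change is 1.5 kcal/mol or less; ranking is possible at B3LYP-D3(BJ)/def2-SVP for 45 pairs: at ωB97M-V/def2-TZVP the ranking comes out the same in 36, opposite in none, too close to call in 9; that count includes this pair.

Given a further pair from this class, no correction is applied: the difference at B3LYP-D3(BJ)/def2-SVP is taken over at ωB97M-V/def2-TZVP, and eight times out of ten that misses by 1.5 kcal/mol or less; of the 45 ranked pairs the ranking survives in 36; for a single reaction energy the median shift, 0.5 kcal/mol, is not above the 0.6 kcal/mol by which a difference changes; whether either level is right in itself, these counts do not say.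

Held against that rule, this pair's difference changes by 0.5 kcal/mol, within the rule's 1.5 kcal/mol; the ranking that can be given at B3LYP-D3(BJ)/def2-SVP, with the trifluoromethyl member lower, is too close to call at ωB97M-V/def2-TZVP.

How often such an estimate holds was counted on some computed cases of the class; for further cases it may hold less often.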